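In `COC[C:5]1=[CH:8][CH:3]=[CH:7][C@H:2]1[B:6](OC)OC` the dimethoxyboryl group is attached to the saturated ring carbon C2, which also carries one hydrogen. The ring has five members. C2 has two ring neighbours: C5, which bears the methoxymethyl group, and C7, which bears only a hydrogen. The remaining ring atoms, C8 and C3, each carry one hydrogen. As drawn, the double bonds are C5-C8 and C7-C3, and they are joined through C3-C8. Boron can move from C2 to either neighbour, and this gives a fork with two paths.

One path is the shift away from the group, `COC[C:5]1=[CH:8][CH:3]=[CH:7][C@H:2]1[B:6](OC)OC>>COC[C:5]1=[CH:2][C@H:7]([B:6](OC)OC)[CH:3]=[CH:8]1`. Here B6-C7 forms and B6-C2 breaks. C2-C5 rises to a double bond and C3-C8 rises to a double bond, while C7-C3 drops to a single bond and C8-C5 drops to a single bond. In the product of this path C7 carries boron and one hydrogen, and the methoxymethyl group stays on C5, now an alkene carbon.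

The other path is the shift onto the substituted carbon, `COC[C:5]1=[CH:8][CH:3]=[CH:7][C@@H:2]1[B:6](OC)OC>>COC[C@@:5]1([B:6](OC)OC)[CH:8]=[CH:3][CH:7]=[CH:2]1`. Its reactant is drawn as the mirror image of the one above, but either enantiomer can take either path. Here B6-C5 forms and B6-C2 breaks. C2-C7 rises to a double bond and C3-C8 rises to a double bond, while C5-C8 drops to a single bond and C3-C7 drops to a single bond. In the product of this path C5 is the saturated ring carbon and carries both the methoxymethyl group and boron.

From these structures one would expect the substituent to decide between the paths. The forecaster pictured a quaternary centre at C5 with the two groups side by side. The forecaster thought that the methoxy groups on boron and the methoxymethyl arm would press on one another as boron reached C5. It judged that breaking into the more substituted double bond C5-C8 would cost a bit more than breaking into C7-C3. Boron on C7 would form a simple methine, and the arm would stay on the alkene carbon C5 out of the way of the boron group. The forecaster reasoned that the arm would stabilise the remaining diene there. The forecaster expected that the shift away from the group would have the lower barrier.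

Unless something else is named, an energy here is an electronic energy at ωB97M-V/def2-TZVP on geometries from B3LYP-D3(BJ)/def2-SVP in the gas phase, and a barrier is counted from the reactant at its lowest located minimum. The blind forecast that the shift away from the group path would have the lower barrier does not hold: the barrier in electronic energy above the reactant at its lowest located minimum at ωB97M-V/def2-TZVP//B3LYP-D3(BJ)/def2-SVP in the gas phase on the shift onto the substituted carbon path, 17.5 kcal/mol, and that on the shift away from the group path, 16.9 kcal/mol, are about the same.

The next question concerns the saddle points themselves. Bond orders are Wiberg bond orders in the IAO basis, at B3LYP-D3(BJ)/def2-SVP. For boron passing between C2 and C7, the optimised structure has 1.81 Å for B6-C7 and 1.80 Å for B6-C2 at the transition state of the shift away from the group path. B6-C7 has covered 54% of the way to its product bond order. The other saddle point, with boron between C2 and C5, has 1.82 Å for B6-C5 and 1.80 Å for B6-C2 at the transition state of the shift onto the substituted carbon path. B6-C5 has covered 56% of the way to its product bond order. As to the position along the path, the transition state is central in both paths. The two paths are about the same in the B6-C2 distance and the share of its change in bond order that B6-C2 has made, all at the transition state.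

Set side by side, the barrier in electronic energy above the reactant at its lowest located minimum at ωB97M-V/def2-TZVP//B3LYP-D3(BJ)/def2-SVP in the gas phase of the shift away from the group path and that of the shift onto the substituted carbon path lie 0.6 kcal/mol apart, which counts as about the same. As for a choice between the two, the shift away from the group path and the shift onto the substituted carbon path lie too close to name a winner.

The two products differ as drawn, one with boron on C7 and the other with boron on C5. The reaction energy in electronic energy between the separate, relaxed molecules of the two sides at ωB97M-V/def2-TZVP//B3LYP-D3(BJ)/def2-SVP in the gas phase on the shift away from the group path, 3.0 kcal/mol, is lower than that on the shift onto the substituted carbon path, 4.9 kcal/mol.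

A second pair of barriers comes from the method used for the geometries. The barrier in electronic energy above the reactant at its lowest located minimum at B3LYP-D3(BJ)/def2-SVP in the gas phase on the shift onto the substituted carbon path, 17.9 kcal/mol, and that on the shift away from the group path, 17.8 kcal/mol, are about the same.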